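The bond to be made in `C[C:1]#[N+:3][C-:4](Br)[C:2](C)=[O:5]>>C[c:1]1[n:3][c:4](Br)[c:2](C)[o:5]1` is C1-O5; what has to be given up is one bond of the triple C1-N3 and one bond of the double C2-O5, with each of these atom pairs staying joined. As drawn, from left to right, this step is a ring closure of a C-acyl nitrile ylide to an oxazole. The reactant is an open chain, neutral overall, with a formal positive charge on N3 and a formal negative charge on C4. A methyl group stands on C1, a bromine atom on C4, and a second methyl group on the carbonyl carbon C2. The new bond joins the two ends of the chain, the nitrile carbon C1 and the carbonyl oxygen O5. The product is a neutral five-membered ring. In a Kekulé drawing of that ring, C4-C2 rises to a double bond, and the formal charges on N3 and C4 are gone. The level is B3LYP-D3(BJ)/def2-SVP in the gas phase, for geometries and harmonic frequencies too; a reaction energy here is the product side's energy less the reactant side's, taken between the reactant and the product, each at its lowest located minimum; the class is one in which one molecule becomes another. This step's reaction energy is -41.9 kcal/mol in electronic energy and -39.5 kcal/mol with zero-point energy: a correction of +2.4 kcal/mol. Zero-point energy is what vibrations hold even at absolute zero, and the correction is its change from the reactant side to the product side; as many molecules leave as entered, and what changes is how stiff the vibrations are. Across all classes, over 17,607 computed steps in which one molecule becomes another (none larger than 26 non-hydrogen atoms), 0.0 kcal/mol is the median correction, and from -0.9 kcal/mol to +1.9 kcal/mol lie four in five; where no class is known, the rule by the count of molecules adds nothing to the electronic reaction energy; keep a margin of 1.9 kcal/mol. In this class by itself 54 steps are counted: a median correction of +2.2 kcal/mol, with four in five from +1.8 kcal/mol to +2.5 kcal/mol; the step told here stands inside that range. The class's own rule puts the reaction energy with zero-point energy of a further step of the class at its electronic reaction energy plus 2.2 kcal/mol, margin 0.4 kcal/mol, that range's farthest reach from its median, which covers at least four in five of the counted steps; the two margins come from how far the corrections scatter; the error of the level itself is in neither. This step by the count of molecules: -41.9 kcal/mol unchanged, against -39.5 kcal/mol from the calculation, a gap of 2.4 kcal/mol, outside the count's margin of 1.9 kcal/mol. By the class's median, -41.9 kcal/mol plus 2.2 kcal/mol, the estimate for this step is -39.7 kcal/mol: a gap of 0.2 kcal/mol to the computed -39.5 kcal/mol, inside the class's margin of 0.4 kcal/mol; of the two the class's rule lands nearer. B3LYP-D3(BJ)/def2-SVP puts this step's electronic reaction energy too high: on the same geometries ωB97M-V/def2-TZVP gives -50.6 kcal/mol.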